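`C[C:1](N)=[CH2:4].C1[NH:6][N:3]1[NH2:7]`

Six atoms make up the ring in which the bonds change at the saddle point: C4, H6, N6, N3, N7 and C1. The two molecules that meet are the enamine `C=C(C)N` and the amino-substituted diaziridine `NN1CN1`, and the labelled reaction reads `C[C:1](N)=[CH2:4].C1[NH:6][N:3]1[NH2:7]>>C1[N:6]=[N:3]1.C[C:1](N)([CH3:4])[NH2:7]`. In the drawn structures, H6 sits on the ring nitrogen N6, and the exocyclic amino group N7 sits on the neighbouring ring nitrogen N3. On the other molecule, C1 carries a methyl and an amino group and is doubly bonded to the methylene end C4.

Two bonds form and two break. C4-H6 forms while H6-N6 breaks, so the hydrogen passes from nitrogen to carbon. C1-N7 forms while N7-N3 breaks, so the amino group is handed over to carbon as well. N3-N6 rises to a double bond, and C1-C4 drops to a single bond. The products are the diazirine `C1N=N1` and the geminal diamine `CC(C)(N)N`.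

How high does this saddle point lie, and by how much does the answer depend on the level chosen for the energy? The convention comes before any number: barriers are counted from the separated molecules; unless something else is named they are given in electronic energy, in the gas phase, at B3LYP-D3(BJ)/def2-SVP. All stationary points were optimised at that level; the two others enter as single points on those structures.

The shifts are taken up ahead of the barriers. For this step, going from B3LYP-D3(BJ)/def2-SVP to M06-2X/def2-TZVP//B3LYP-D3(BJ)/def2-SVP, in electronic energy in the gas phase, raises the barrier, counted from the separated molecules, by 10.0 kcal/mol. For the remaining level, going from B3LYP-D3(BJ)/def2-SVP to ωB97M-V/def2-TZVP//B3LYP-D3(BJ)/def2-SVP, in electronic energy in the gas phase, raises the barrier, counted from the separated molecules, by 9.2 kcal/mol.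

The barriers themselves come in the same order of levels: on the geometries optimised at B3LYP-D3(BJ)/def2-SVP, the saddle point's and those of the minima on both sides, the barrier in electronic energy above the separated molecules in the gas phase comes to 36.7 kcal/mol at B3LYP-D3(BJ)/def2-SVP, 46.7 kcal/mol at M06-2X/def2-TZVP and 45.9 kcal/mol at ωB97M-V/def2-TZVP.

What is shown here concerns these three levels and this one saddle point only. The reaction energy completes the account, and at the geometry's own level the calculation yields a reaction energy of -26.3 kcal/mol in electronic energy between the separate, relaxed molecules of the two sides at B3LYP-D3(BJ)/def2-SVP in the gas phase. The first single-point level has a reaction energy of -27.3 kcal/mol in electronic energy between the separate, relaxed molecules of the two sides at M06-2X/def2-TZVP//B3LYP-D3(BJ)/def2-SVP in the gas phase. The second has a reaction energy of -27.8 kcal/mol in electronic energy between the separate, relaxed molecules of the two sides at ωB97M-V/def2-TZVP//B3LYP-D3(BJ)/def2-SVP in the gas phase.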